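The reactant `N[C:4]1=[CH:3]C[O:6][C:5](=O)C1` is a six-membered ring that contains an ester group. The ring oxygen O6 is bonded to the carbonyl carbon C5 on one side and to a methylene group on the other, and that methylene group is bonded to C3. C3 carries one hydrogen and is drawn with a double bond to C4. C4 bears the amino group and is joined through a second methylene group to C5. The product `N[C@:4]1([C@@H:3]2C[O:6]2)C[C:5]1=O` holds two three-membered rings. One is made of C4, C5 and the methylene group between them, with the carbonyl oxygen still on C5. The other is made of C3, O6 and the methylene group between them. Three changes can be read off the drawings: C5-C4 forms, C3-O6 forms, and C5-O6 breaks. The double bond drawn in the reactant, C4-C3, drops to a single bond. The four reacting atoms C3, C4, C5 and O6 make up a four-membered ring at the transition state.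

The forecaster reasoned that two small rings in place of a six-membered one should make the product costly and the step strongly uphill. A transition state for such a step should therefore be late, and the barrier was expected to be very high. The forecaster thought that the carbon-oxygen bond of the ester is the weakest link and that the amino nitrogen would assist its cleavage. It reasoned that only after this cleavage could the freed oxygen reach C3 and the acyl carbon reach C4. C5-O6 was thus expected to change before C3-O6, and the ring closures were expected to make up a separate second phase, so that the path would run in two stages. The forecaster judged that the amino group would take something off the cost, but that it could not make up for building two three-membered rings.

Two conventions are needed for the walk along the path: barriers are counted from the minimum at the reactant end of the path; unless something else is named they are given in electronic energy, in the gas phase, at B3LYP-D3(BJ)/def2-SVP. Further, the bond orders are of Wiberg's kind, in the IAO basis and the charges are IAO charges. At the reactant end the things to look at are the ester bond and the two distances across the ring: at 1% of the stretch of the path in which the bonds change the electronic energy at B3LYP-D3(BJ)/def2-SVP in the gas phase is 30.4 kcal/mol above the minimum at the reactant end of the path, with C5-C4 at 2.15 Å (bond order 0.06), C3-O6 at 2.33 Å (0.02), C5-O6 at 1.44 Å (0.98). The next thing to ask is where the top of the path lies, and the calculation answers that the transition state comes at 65% of the stretch of the path in which the bonds change. The climb comes out as a 103.9 kcal/mol barrier in electronic energy above the minimum at the reactant end of the path at B3LYP-D3(BJ)/def2-SVP in the gas phase. Beside it, the second method gives a 103.9 kcal/mol barrier in electronic energy above the minimum at the reactant end of the path at ωB97M-V/def2-TZVP//B3LYP-D3(BJ)/def2-SVP in the gas phase. On the height: the blind forecast of 68.0 kcal/mol for the barrier in electronic energy above the minimum at the reactant end of the path at B3LYP-D3(BJ)/def2-SVP in the gas phase came out 35.9 kcal/mol too low. On the place of the saddle point: the blind forecast that the transition state would be late holds: judged by how far the bond changes have come, the transition state is late. For the two closing bonds the calculation finds that at the transition state, C3-O6 is less advanced than C5-C4. What remains is the product end, where the two three-membered rings and the distance between C5 and O6 are to be inspected: at 98% of the stretch of the path in which the bonds change the electronic energy at B3LYP-D3(BJ)/def2-SVP in the gas phase is 84.0 kcal/mol above the minimum at the reactant end of the path, with C5-C4 at 1.49 Å (bond order 0.88), C3-O6 at 1.49 Å (0.88), C5-O6 at 2.30 Å (0.06). On the sequence of the two bonds to O6: the blind forecast that C5-O6 would change before C3-O6 along the path stays open: the calculation does not settle it. On the form of the path: the forecast that the path would run in two stages does not hold: the path has a single stage.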